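`C/[CH:2]=[N+:6](/C)[O-:5].N#C[C:9]#[C:8]C#N>>C[C@H:2]1[N:6](C)[O:5][C:8](C#N)=[C:9]1C#N`

`C=C/[CH:2]=[N+:6](/C)[O-:5].N#C[C:9]#[C:8]C#N>>C=C[C@@H:2]1[N:6](C)[O:5][C:8](C#N)=[C:9]1C#N`

The pair shown is made of two reactions of a single class: each time, from left to right as drawn, a 1,3-dipolar cycloaddition of a nitrone to an alkyne.

One swap separates the two structures: the methyl member has a methyl group on C2, and the vinyl member has a vinyl group there. The rest I note once, for both members. Left-hand side: two separate molecules. One is the nitrone, with a double bond between C2 and N6, a positive charge on N6 and a negative charge on O5. The other is the alkyne, with a triple bond between C8 and C9 and a cyano group on each of those two carbons. Right-hand side: one neutral molecule built around a five-membered ring, which runs C2, N6, O5, C8, C9 and back to C2. The right-hand side has two bonds that the left-hand side lacks: C2-C9 and O5-C8. C2-N6 drops to a single bond, and C9-C8 drops to a double bond. The charges on N6 and O5 are gone. The changed group sits directly on C2, on both sides. On the left, C2 is the carbon end of the C2-N6 double bond. On the right, C2 is the ring carbon carrying the new C2-C9 bond.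

Gas phase and electronic energy are common to the four reaction energies; a difference of 1.0 kcal/mol or less is too close to call; above that, the lower reaction energy is the more negative or less positive one; a reaction energy is, for both members, the difference between the separate, relaxed molecules of the two sides, left-hand side subtracted from right-hand side; the structures of reactants and products were optimised once, at B3LYP-D3(BJ)/def2-SVP, and both levels use them.

At B3LYP-D3(BJ)/def2-SVP, -47.4 kcal/mol is computed as the reaction energy of the methyl member, -41.0 kcal/mol as that of the vinyl member, so that the methyl member lies 6.4 kcal/mol lower.

At ωB97M-V/def2-TZVP the reaction energy of the methyl member is -52.7 kcal/mol and that of the vinyl member -48.7 kcal/mol; the difference comes to 4.0 kcal/mol, and the lower value belongs to the methyl member.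

The difference, the vinyl member's reaction energy less the methyl member's, is what a formal exchange would cost or give: the vinyl member's reaction forwards together with the methyl member's backwards.

From B3LYP-D3(BJ)/def2-SVP to ωB97M-V/def2-TZVP, -5.3 kcal/mol is the shift of the methyl member's reaction energy and -7.7 kcal/mol that of the vinyl member's; the difference reads +6.4 kcal/mol at B3LYP-D3(BJ)/def2-SVP and +4.0 kcal/mol at ωB97M-V/def2-TZVP and so changes by 2.4 kcal/mol.

Within the class (474 counted pairs from 451 reactions), the median sizes are 1.0 kcal/mol for the shift of a reaction energy and 0.7 kcal/mol for the change of a difference; in eight pairs out of ten the change stays at 1.9 kcal/mol or less; a lower member is named at B3LYP-D3(BJ)/def2-SVP in 310 pairs; at ωB97M-V/def2-TZVP that member stays lower in 280, gives way in 1, and the call is too close in 29; this pair is one of the pairs counted for the class.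

If a further pair from the class is to be judged, take the difference at ωB97M-V/def2-TZVP to be its value at B3LYP-D3(BJ)/def2-SVP: within 1.9 kcal/mol of that value eight times out of ten; of the 310 ranked pairs the ranking survives in 280; a difference changes by 0.7 kcal/mol in the median, a reaction energy on its own shifts by 1.0 kcal/mol: more, though not twice as much; the accuracy of either level is not what these counts test.

This pair's own difference changes by 2.4 kcal/mol between the two settings, outside the rule's 1.9 kcal/mol; the methyl member stays the lower member, at B3LYP-D3(BJ)/def2-SVP and at ωB97M-V/def2-TZVP.

How often such an estimate holds was counted on some computed cases of the class; for further cases it may hold less often.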